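In `CO/[CH:7]=[CH:3]/[CH2:5][SiH:1](C)C>>CO[C@@H:7]([CH:3]=[CH2:5])[SiH:1](C)C`, Si1-C7 forms and Si1-C5 breaks.

What does the reacting chain look like at the start? C7 carries the methoxy group and one hydrogen, and a double bond joins it to C3. C3 carries one hydrogen and is joined by a single bond to C5. C5 is a methylene carbon, and it bears Si1. The silicon atom carries one hydrogen and two methyl groups.

Where does the silicon atom stand at the end? It stands on C7, the carbon that bears the methoxy group. C7 now has four different neighbours, namely the methoxy oxygen, Si1, C3 and its own hydrogen, and the product is drawn with one configuration at this centre. C3 and C5 make up a vinyl group, and C5 is its methylene end.

What happens to the double bond? C3-C7 drops to a single bond. C5-C3 rises to a double bond. The silicon atom passes from one end of the three-carbon chain to the other, and the double bond shifts along the chain in the opposite sense.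

What stays as it was? The silicon atom keeps its hydrogen and both methyl groups. The methoxy group stays on C7, and C3 keeps its hydrogen and stays bonded to both C5 and C7. Reactant and product hold the same atoms, so the step is an isomerisation.

How high is the pass that the silicon atom has to cross between the two ends of the chain?

No structure was relaxed in a solvent: each number there rests on single points at the gas-phase geometries and is set against the gas phase; energies are electronic, at B3LYP-D3(BJ)/def2-SVP, the barrier counted from the minimum at the reactant end of the path; 0.5 kcal/mol or less counts as about the same.

For the passage of Si1 from C5 to C7, the calculation finds a barrier of 57.0 kcal/mol in the gas phase.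

The conductor-like model lowers the barrier by 1.3 kcal/mol in acetonitrile and lowers it by 0.7 kcal/mol in toluene.

SMD lowers the barrier by 1.4 kcal/mol in acetonitrile and lowers it by 0.4 kcal/mol in toluene: the second counts as about the same as in the gas phase.

The conductor-like model and SMD lie within 0.5 kcal/mol of each other in the barrier, for each solvent.

By charge is meant the IAO charge.

The labelled atoms are Si1, the silicon that bears the hydrogen and the two methyl groups, and the chain carbons C5, C3 and C7, of which C7 bears the methoxy group; at them Si1-C7 forms, Si1-C5 breaks, C5-C3 rises to a double bond and C3-C7 drops to a single bond.

Signs aside, the labelled atoms bear about as much charge at the transition state as at the reactant end of the path.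

Of every 100 steps computed alike whose labelled atoms bear about as much charge, signs aside, at the transition state, acetonitrile in the conductor-like model lowers the barrier in 46, leaves it about the same in 36 and raises it in 18: this step is one of the 46 with the lower barrier; in SMD acetonitrile lowers this step's barrier.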